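`CC(=O)/[CH:1]=[N+:2](/C)[O-:6].FC(F)(F)[CH:9]=[CH2:8]>>CC(=O)[C@@H:1]1[N:2](C)[O:6][CH2:8][C@@H:9]1C(F)(F)F`

`CC(=O)/[CH:1]=[N+:2](/C)[O-:6].N#CC[CH:9]=[CH2:8]>>CC(=O)[C@@H:1]1[N:2](C)[O:6][CH2:8][C@@H:9]1CC#N`

Each of the two reactions drawn here, read from left to right, is a 1,3-dipolar cycloaddition of a nitrone to an alkene.

The single change sits on the alkene: C9 carries a trifluoromethyl group in the trifluoromethyl member and a cyanomethyl group in the cyanomethyl member. In the trifluoromethyl member, three fluorines stand on the carbon bonded to C9; in the cyanomethyl member, a methylene carbon stands between C9 and the cyano group. The nitrone is the same molecule in both: C1 is double-bonded to N2, N2 bears a methyl group and a positive formal charge, O6 on N2 bears the negative one, and C1 carries an acetyl group. Each alkene ends in a methylene carbon, C8, double-bonded to C9. Two bonds form in both reactions, C1-C9 and O6-C8, and no bond breaks. C1-N2 drops to a single bond, and C9-C8 drops to a single bond. The changed group stands directly on C9, an atom that gains a bond. Each product is a saturated five-membered ring of C1, N2, O6, C8 and C9, with no formal charges, the acetyl group on C1 and the methyl group on N2.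

A barrier means, for both members, the height above the separated molecules; no structure is optimised anew in the solvent model: the geometries are the gas-phase ones; every barrier below is an electronic energy at B3LYP-D3(BJ)/def2-SVP; a gap is called only where it is larger than 1.0 kcal/mol. The members are compared by their exo transition states, and the endo ones are left out.

In the gas phase, the trifluoromethyl member has a barrier of 8.9 kcal/mol and the cyanomethyl member one of 9.6 kcal/mol, a gap of 0.7 kcal/mol: too close to call.

The trifluoromethyl member comes to a barrier of 10.3 kcal/mol in a conductor-like polarizable continuum model of acetonitrile, the cyanomethyl member to one of 11.8 kcal/mol: the trifluoromethyl member has the lower barrier, by 1.5 kcal/mol.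

With the change of medium the trifluoromethyl member's barrier moves by +1.4 kcal/mol and the cyanomethyl member's by +2.2 kcal/mol; the gap between the two, counted as the cyanomethyl member's barrier less the trifluoromethyl member's, changes from +0.7 kcal/mol to +1.5 kcal/mol, by 0.8 kcal/mol.

Taking the counted pairs of the class together, 161 pairs of 208 reactions, the sizes of the moves have these medians: 2.9 kcal/mol for a barrier, 0.4 kcal/mol for a gap; for eight of ten gaps the move is 1.0 kcal/mol or less; of the 97 pairs whose gap is called in the gas phase, the order in the conductor-like model of acetonitrile is the same in 78, the reverse in 2 and too close to call in 17; the count takes in this pair too.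

When a further pair of the class is taken up, take the gap in the gas phase as the estimate of the gap in the conductor-like model of acetonitrile, usually to within 1.0 kcal/mol; a barrier by itself moves by 2.9 kcal/mol in the median, at least twice as far as a gap (0.4 kcal/mol); the 1.0 kcal/mol comes from the spread of the gaps' moves and says nothing of the error of the continuum model.

Worked on this pair: a move of 0.8 kcal/mol, within the allowance of 1.0 kcal/mol; and an order that cannot be called in the gas phase is called in the conductor-like model of acetonitrile: the lower barrier is the trifluoromethyl member's.

How often such an estimate holds was counted on some computed cases of the class; for further cases it may hold less often.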